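Bonds to make and break in `COC(=O)[c:9]1c(=O)o[cH:5][cH:3][cH:6]1.C[CH:1]=[CH2:2]>>COC(=O)[C@:9]12C(=O)O[C@H:5]([CH:3]=[CH:6]1)[CH2:2][C@@H:1]2C`: C9-C1 and C5-C2 form, and no bond breaks outright. As drawn, from left to right, this step is a Diels-Alder reaction of a 2-pyrone with an alkene. The pyrone `COC(=O)[c:9]1[cH:6][cH:3][cH:5]oc1=O` is a six-membered ring of five carbons and one oxygen, with the lactone carbonyl carbon between C9 and the ring oxygen. C9 carries the methyl ester group, and C5, with one hydrogen, is bonded to the ring oxygen. C3 and C6, each with one hydrogen, link C5 to C9. The alkene `[CH2:2]=[CH:1]C` is propene: C1 bears the methyl group and one hydrogen, and C2 is the methylene end. In the drawn ring, C9-C6 and C3-C5 drop to single bonds and C6-C3 rises to a double bond. C1-C2 drops to a single bond. The product `COC(=O)[C@:9]12[CH:6]=[CH:3][C@H:5]([CH2:2][C@@H:1]1C)OC2=O` is bicyclic: a new six-membered carbocycle of C9, C1, C2, C5, C3 and C6, spanned by the lactone bridge between C9 and C5. C9 is now a quaternary carbon, and C5 holds its hydrogen, the ring oxygen and C2. Counted from the separated molecules: electronic energies, gas phase, geometries from B3LYP-D3(BJ)/def2-SVP throughout. From B3LYP-D3(BJ)/def2-SVP to ωB97M-V/def2-TZVP this step's barrier goes from 13.5 kcal/mol to 17.4 kcal/mol: by +3.9 kcal/mol. Its class, 180 steps computed alike, has a median of +4.7 kcal/mol for that change, with eight of ten from +3.9 kcal/mol to +6.2 kcal/mol: this step lies at the lower edge of that span. The barrier at ωB97M-V/def2-TZVP of a next step computed alike is estimated by its barrier at B3LYP-D3(BJ)/def2-SVP with the class's median added, give or take 1.5 kcal/mol: in the class itself that held for eight of ten or more of the steps. Two distances for this step: 3.9 kcal/mol between its barriers at B3LYP-D3(BJ)/def2-SVP and at ωB97M-V/def2-TZVP as they stand, 0.8 kcal/mol once the median is added (18.2 kcal/mol): the latter is within the allowance. This step does not belong to the 180 steps counted.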